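`N(CC[C@H](c1ccccc1)n1c2[c:5]([cH:2]ccc2F)[n:8](-[c:9]2[c:6](ccc[cH:7]2)[F:3])[c:10]1=[O:1])C`

What stays the same on both sides of this step: every bond, the benzimidazolone core, the side chain with its stereocentre, and the fluorophenyl ring on N8. Here is the molecule: `N(CC[C@H](c1ccccc1)n1c2[c:5]([cH:2]ccc2F)[n:8](-[c:9]2[c:6](ccc[cH:7]2)[F:3])[c:10]1=[O:1])C`

The core is a benzene ring fused to a cyclic urea. Its other nitrogen carries the side chain, a carbon bearing a phenyl group and an ethyl arm that ends in a methylamino group. A fluorine also sits on the benzene ring of the core, at the end away from N8. The aryl ring hangs from N8 through the single bond N8-C9, and that bond is the moving part. No bond forms or breaks: this is a turn about the bond between two aromatic rings, by way of the flat form. The whole fluorophenyl ring spins about N8-C9, and I treat the core as the fixed frame. The neural network potential OrbMol v2 supplied the energies and structures.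

Now for the flanks of the axis. Around N8-C9, C10 bears a carbonyl oxygen, C5 belongs to a fused ring, C7 bears a hydrogen and C6 bears a fluorine. H2 sits on the benzene ring of the core, on the carbon bonded to C5. Each ring offers a pair of flanking positions, and the turn has to walk them past each other.

The drawing leaves several things open. How far apart do the ring planes sit at rest, and how far do they come into line at the top? Which pair of atoms gets tightest when the flanks meet? Does N8-C9 stretch on the way up? How tall is the barrier, and does free energy tell a different story from electronic energy? Do start and end come out level?

First, the route. In the flat form C5 lines up with C7, and C10 with C6. Only this passage was computed, not the one that brings C5 past C6.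

Next, the shape at the three points. The angle between the two ring planes reads 5° in the transition state, against about 60° before the turn and about 60° after the turn. The torsion angle C5-N8-C9-C6 measures 172° in the transition structure. Where C5 passes C7, H2···H7 closes to 1.75 Å at the saddle point. Where C10 passes C6, O1···F3 closes to 2.44 Å at the transition state. N8-C9 reads 1.43 Å at the saddle, against 1.41 Å before the turn and 1.41 Å after the turn. The angle C5-N8-C9 is 126° at all three points.

On to the energies. Barriers count from the starting form, in gas-phase electronic energy, save where noted. The climb to the saddle point comes with a barrier of 18.6 kcal/mol in electronic energy and a barrier of 19.9 kcal/mol in free energy at 298 K, Grimme's treatment of low modes. A single initial conformer stands behind the barrier. The end minus the start comes to 0.5 kcal/mol in electronic energy, and the two count as level. In free energy at 298 K, the end minus the start is 0.6 kcal/mol.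

One entry is left for the margin of these notes. The potential imitates ωB97M-V in def2-TZVPD.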